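The forecaster in this case had the structures of both reactants and of the product, the bonds that change, and the level and medium of the calculation to come. What lay outside its view was every number of that calculation: energies, lengths, bond orders and charges. The reaction as drawn is `[CH:2]#[N+:1][S-:6].C[C:4](C)=[CH:7]C1CC1>>C[C:4]1(C)[CH:2]=[N:1][S:6][C@H:7]1C1CC1`. The step drawn here, read from left to right, is a 1,3-dipolar cycloaddition of a nitrile sulfide to an alkene. Partner A is `[CH:2]#[N+:1][S-:6]`, which bears N1, C2 and S6, and partner B is `C[C:4](C)=[CH:7]C1CC1`, which bears C4 and C7.

The drawing can be read directly. Partner A is a chain of three heavy atoms with N1 in the middle, C2 at one end and S6 at the other. N1 carries a formal positive charge, S6 carries a formal negative charge, and C2 is joined to N1 by a triple bond. In partner B, C4 and C7 share a double bond; C4 carries two methyl groups, and C7 carries a hydrogen and a cyclopropyl group. Two bonds form, C2-C4 and S6-C7, and none is drawn as breaking. C4-C7 drops to a single bond, and C2-N1 is drawn as a double bond in the product. The product holds a five-membered ring, with the two methyl groups and the cyclopropyl group on neighbouring ring carbons.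

From these structures the forecaster reasoned toward a barrier and a transition state. It reasoned that a nitrile sulfide would be a high-energy, weakly stabilised dipole and that its addition would release much energy. The forecaster judged that this release would push the transition state toward the reactant side. It concluded that the transition state would be early, with both forming bonds still long. The forecaster argued that attack at the doubly methylated C4 would add to the barrier, and that pyramidalising both alkene carbons would add to it too. The forecaster guessed a figure for the barrier above the complex of the two partners by weighing these influences. For the lengths, the forecaster reasoned that sulfur bonds would form at greater distance. It reasoned that the cyclopropyl group should stabilise partial positive charge at C7. The forecaster expected C2-C4 to be the more advanced of the two forming bonds, and it guessed a length for each.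

Along the path the bonds change in one stage. Take the carbon end of partner A. There the optimised structure has C2-C4 measuring 2.16 Å at the transition state. The forecast of 2.22 Å for C2-C4 was 0.06 Å too long, which counts as a hit. The sulfur end is the next question. Its forming bond appears with S6-C7 measuring 2.99 Å. The forecast of 2.50 Å for S6-C7 was 0.49 Å too short. For scale, the path ends with C2-C4 measuring 1.53 Å at the product end of the path and S6-C7 measuring 1.87 Å.

Bond orders are the next measure. Charges are IAO charges and bond orders are Wiberg bond orders in the IAO basis, at B3LYP-D3(BJ)/def2-SVP. The forming ring carries a bond order of 0.31 for C2-C4 at the transition state and a bond order of 0.21 for S6-C7. The bonds inherited from the partners stand at a bond order of 2.22 for C2-N1 and a bond order of 1.54 for C4-C7. How far has each forming bond come? C2-C4 has made 31% of its change in bond order, and S6-C7 has made 22% of its change in bond order. On average the two forming bonds stand at 27% of their change in bond order, with a synchronicity of 0.82 at the transition state. The blind forecast that the transition state would be early holds: this is an early transition state.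

The energies remain. What follows is electronic energy with zero-point energy at PBE0-D3(BJ)/def2-TZVP on geometries from B3LYP-D3(BJ)/def2-SVP in the gas phase wherever nothing else is named, with each barrier counted from the complex of the two partners. Among the frontier orbitals of the separate molecules, the gap from the HOMO of partner B to the LUMO of partner A at B3LYP-D3(BJ)/def2-SVP, 5.3 eV, is smaller than the gap from the HOMO of partner A to the LUMO of partner B at B3LYP-D3(BJ)/def2-SVP, 6.9 eV. Turning to the charge between the partners, partner B has given up 0.09 e of charge at the transition state. Across the whole step, the calculation has a reaction energy of -42.9 kcal/mol in electronic energy with zero-point energy between the minima at the two ends of the path at PBE0-D3(BJ)/def2-TZVP//B3LYP-D3(BJ)/def2-SVP in the gas phase.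

The cost of reaching the saddle point divides between the partners. Partner A requires 14.3 kcal/mol of electronic energy to distort partner A into its transition-state shape at B3LYP-D3(BJ)/def2-SVP in the gas phase. Partner B requires 7.5 kcal/mol of electronic energy to distort partner B into its transition-state shape at B3LYP-D3(BJ)/def2-SVP in the gas phase. Against these stands an electronic interaction energy of -15.3 kcal/mol between the two distorted partners at the transition state at B3LYP-D3(BJ)/def2-SVP in the gas phase. The 14.3 kcal/mol of electronic energy to distort partner A, the 7.5 kcal/mol of electronic energy to distort partner B and the electronic interaction energy of -15.3 kcal/mol between them add up to the barrier of 6.5 kcal/mol in electronic energy above the separated molecules at B3LYP-D3(BJ)/def2-SVP in the gas phase. One barrier remains, the one counted from the complex of the two partners. That climb comes out as a 13.2 kcal/mol barrier in electronic energy with zero-point energy above the complex of the two partners at PBE0-D3(BJ)/def2-TZVP//B3LYP-D3(BJ)/def2-SVP in the gas phase. The blind forecast of 11.0 kcal/mol for the barrier in electronic energy with zero-point energy above the complex of the two partners at PBE0-D3(BJ)/def2-TZVP//B3LYP-D3(BJ)/def2-SVP in the gas phase was 2.2 kcal/mol too low.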